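One bond has to be made and one broken in `C[NH:2][C:8](=[O:3])/[C:7](N)=[CH:6]\O>>C[NH:2][C@H:6](O)[C:7](N)=[C:8]=[O:3]`: N2-C6 forms and N2-C8 breaks. The steps of its class are taken from two public data sets and computed anew: those in which the same pattern of bonds between the same elements forms, breaks and changes in order. The reactant is a secondary amide: C8 carries the carbonyl oxygen O3, and N2 carries a methyl group and one hydrogen besides its bond to C8. C8 is also bonded to C7, and C7 is joined to C6 by a carbon-carbon double bond. C7 bears an amino group; C6 bears a hydroxyl group and one hydrogen. As drawn, C8 and the hydroxyl oxygen lie on the same side of the C7-C6 double bond. Both species are neutral and open-chain as drawn. N2 passes between two carbons of the chain, C8 and C6, which stand two bonds apart through C7. In the same step, N2-C8 breaks, N2-C6 forms, C7-C6 drops to a single bond, and C8-C7 rises to a double bond. C8-O3 is drawn as a double bond on both sides of the reaction. At the saddle point, four of the five labelled atoms form a ring, and C8-O3, a bond that changes only in its computed order, lies outside it. New in the product is a ketene, in which C8 stands between double bonds to C7 and O3 and bears no nitrogen. C6 is now a stereocentre with a defined configuration as drawn, bearing the methylamino nitrogen N2, the hydroxyl group, one hydrogen and C7. Both barriers are electronic energies in the gas phase, counted from the minimum at the reactant end of the path, on geometries from B3LYP-D3(BJ)/def2-SVP. Between B3LYP/def2-SVP and B3LYP-D3(BJ)/def2-SVP this step's barrier moves by -0.2 kcal/mol: from 55.8 kcal/mol to 55.6 kcal/mol. Among the 181 steps of its class computed alike the median move is -0.4 kcal/mol; between -1.1 kcal/mol and +0.1 kcal/mol lie eight of ten: this step lies inside that span. The class's median move, -0.4 kcal/mol, is small: what counts on a next step of this class computed alike is the allowance: the barrier at B3LYP/def2-SVP with the median added came within 0.7 kcal/mol of the barrier at B3LYP-D3(BJ)/def2-SVP in eight of ten or more of these steps. This step's own sum, 55.4 kcal/mol, misses its barrier at B3LYP-D3(BJ)/def2-SVP by 0.2 kcal/mol: within the allowance; without the median added the miss is 0.2 kcal/mol; this step is one of the 181 steps counted.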